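Drawn with its labels, the reaction is `C/[N:7]=[CH:3]/[N-:9][N+:6]#[C:4]c1cccnc1>>C[n:7]1[cH:3][n:9][n:6][c:4]1-c1cccnc1`. A methyl group sits on N7 and a pyridine ring sits on C4, so each end of the new bond carries one substituent. Between those two atoms the chain runs through C3, which bears a single hydrogen, then through N9 and N6. The reactant is drawn with N7 doubly bonded to C3 and N6 triply bonded to C4, with a formal negative charge on N9 and a formal positive charge on N6. The one bond drawn as forming is C4-N7, and it closes a five-membered ring.

The step drawn here, read from left to right, is a ring closure of an N-imidoyl nitrile imine to a 4H-1,2,4-triazole.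

The saddle point of this step and the minima on both sides were optimised at B3LYP-D3(BJ)/def2-SVP in the gas phase; each other level named below is a single point on those structures. How high is the barrier to forming C4-N7 at the level of the optimisation? What reaction energy goes with it? How far do the figures differ from level to level? The discussion concerns these levels and this one saddle point alone.

Energies are given in electronic energy at B3LYP-D3(BJ)/def2-SVP in the gas phase, unless something else is named, and a barrier is counted from the reactant at its lowest located minimum. For the step, the calculation finds a barrier in electronic energy above the reactant at its lowest located minimum at B3LYP-D3(BJ)/def2-SVP in the gas phase that comes to 5.8 kcal/mol. Between its two sides stands a reaction energy of -52.8 kcal/mol in electronic energy between the separate, relaxed molecules of the two sides at B3LYP-D3(BJ)/def2-SVP in the gas phase.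

The basis set is the first thing to vary, under the same functional. With one alternative, the step has a barrier in electronic energy above the reactant at its lowest located minimum at B3LYP-D3(BJ)/6-31G(d)//B3LYP-D3(BJ)/def2-SVP in the gas phase that comes to 4.6 kcal/mol. Alongside it stands a reaction energy of -54.5 kcal/mol in electronic energy between the separate, relaxed molecules of the two sides at B3LYP-D3(BJ)/6-31G(d)//B3LYP-D3(BJ)/def2-SVP in the gas phase. In electronic energy in the gas phase, the change from B3LYP-D3(BJ)/def2-SVP to B3LYP-D3(BJ)/6-31G(d)//B3LYP-D3(BJ)/def2-SVP lowers the barrier, counted from the reactant at its lowest located minimum, by 1.2 kcal/mol.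

Another basis set under that functional gives a barrier in electronic energy above the reactant at its lowest located minimum at B3LYP-D3(BJ)/def2-TZVP//B3LYP-D3(BJ)/def2-SVP in the gas phase that comes to 5.9 kcal/mol. Beside it comes a reaction energy of -51.1 kcal/mol in electronic energy between the separate, relaxed molecules of the two sides at B3LYP-D3(BJ)/def2-TZVP//B3LYP-D3(BJ)/def2-SVP in the gas phase. In electronic energy in the gas phase, the change from B3LYP-D3(BJ)/def2-SVP to B3LYP-D3(BJ)/def2-TZVP//B3LYP-D3(BJ)/def2-SVP moves the barrier, counted from the reactant at its lowest located minimum, by 0.1 kcal/mol, which counts as about the same.

A different functional enters next, at the outset with the basis set of the optimisation. Its single point gives a barrier in electronic energy above the reactant at its lowest located minimum at ωB97X-D/def2-SVP//B3LYP-D3(BJ)/def2-SVP in the gas phase that comes to 5.8 kcal/mol. Beside it comes a reaction energy of -61.3 kcal/mol in electronic energy between the separate, relaxed molecules of the two sides at ωB97X-D/def2-SVP//B3LYP-D3(BJ)/def2-SVP in the gas phase. In electronic energy in the gas phase, the change from B3LYP-D3(BJ)/def2-SVP to ωB97X-D/def2-SVP//B3LYP-D3(BJ)/def2-SVP moves the barrier, counted from the reactant at its lowest located minimum, by 0.0 kcal/mol, which counts as about the same.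

That functional with a further basis set gives a barrier in electronic energy above the reactant at its lowest located minimum at ωB97X-D/6-311+G(d,p)//B3LYP-D3(BJ)/def2-SVP in the gas phase that comes to 5.4 kcal/mol. The two sides are then separated by a reaction energy of -60.3 kcal/mol in electronic energy between the separate, relaxed molecules of the two sides at ωB97X-D/6-311+G(d,p)//B3LYP-D3(BJ)/def2-SVP in the gas phase. In electronic energy in the gas phase, the change from B3LYP-D3(BJ)/def2-SVP to ωB97X-D/6-311+G(d,p)//B3LYP-D3(BJ)/def2-SVP moves the barrier, counted from the reactant at its lowest located minimum, by 0.4 kcal/mol, which counts as about the same.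

The remaining level brings in a third functional. Its single point gives a barrier in electronic energy above the reactant at its lowest located minimum at M06-2X/6-311+G(d,p)//B3LYP-D3(BJ)/def2-SVP in the gas phase that comes to 6.5 kcal/mol. Beside it comes a reaction energy of -59.2 kcal/mol in electronic energy between the separate, relaxed molecules of the two sides at M06-2X/6-311+G(d,p)//B3LYP-D3(BJ)/def2-SVP in the gas phase. In electronic energy in the gas phase, the change from B3LYP-D3(BJ)/def2-SVP to M06-2X/6-311+G(d,p)//B3LYP-D3(BJ)/def2-SVP moves the barrier, counted from the reactant at its lowest located minimum, by 0.7 kcal/mol, which counts as about the same.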